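The question: for the step `O1CCN(CC1)C(=O)Cn1c2c(cccc2)c(c1)/[CH:4]=[CH:2]/[C:9](=O)CC(=O)C(=O)OCC.O(C)C(C[S-:1])=O>>C(n1cc(c2c1cccc2)[C@H:4]([S:1]CC(OC)=O)/[CH:2]=[C:9](/[O-])CC(C(=O)OCC)=O)C(=O)N1CCOCC1`, which bonds change, how far have they changed at the transition state, and what is the barrier?

C4 carries the indole ring, whose nitrogen holds a side chain ending in a morpholine amide. C2 sits between C4 and the carbonyl carbon C9, and C9 carries a methylene joined to the ketoester unit. S1 bears the formal negative charge and a methylene attached to a methyl ester. C4-S1 forms, C2-C4 and the carbonyl bond at C9 each fall to a single bond and C9-C2 becomes a double bond. The oxygen on C9 bears the formal negative charge in the product. Read left to right, the step is a conjugate addition of a thiolate to an unsaturated carbonyl compound.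

The forecaster had the structures, the bonds that change, the method and the questions, and no number. The forecaster reasoned that a thiolate in the gas phase should be strongly nucleophilic, which would favour a low barrier. It argued that the neighbouring ester group should weaken the nucleophile slightly. The forecaster expected the indole ring to push electrons into the carbonyl, and it reasoned that attack would sacrifice this conjugation. It judged that this acceptor should be considerably less electrophilic than a simple enone. The forecaster expected the anion to give up weak contacts in the reference arrangement, which would raise the barrier. The forecaster pictured a moderately early transition state, with the forming C4-S1 bond stretched well beyond its final length. The geometries and energies come from OrbMol v2, a neural network potential. The potential mimics ωB97M-V/def2-TZVPD. A small network trained on similar steps at the potential's target DFT level corrected geometries and energies alike.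

The optimised structure has C4-S1 of length 2.24 Å in the transition state, beside a C4-S1 length of 1.96 Å at the end of the path. The blind forecast of 2.40 Å for C4-S1 in the transition structure proved 0.16 Å too long. For the bonding, bond orders (Wiberg) and charges come from GFN2-xTB. The bonds named above show a bond order of 0.49 for C4-S1 in the transition state, a bond order of 1.33 for C2-C4 and a bond order of 1.31 for C9-C2. Which partner gives electrons? The thioglycolate thiolate has given up electron density at the transition state, and the substrate has taken up electron density at the transition state.

How high does the barrier lie? Counting starts at the complex of the two partners, in gas-phase electronic energy. The computation yields a 3.6 kcal/mol barrier. The blind guess of 9.5 kcal/mol for the barrier turned out 5.9 kcal/mol too high. The balance of the step is a reaction energy that comes to 2.5 kcal/mol from the first minimum to the last. The barrier counts from a single conformer and arrangement of the partners, and a lower one may exist. In one direction, forward or back, the barrier lies near the method's error. The saddle point lies below the separated partners.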